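Student: How close did a forecast made from the drawn structures alone come to the calculated transition state of this step?

Tutor: Let us begin with what the forecaster could see and what it could not. It had the two reactants and the product as drawn, the bonds that change, the level of theory, the medium and the question put to it. It had no energy, no length and no charge from the calculation. We will look at the same structures first and open the calculation only afterwards.

Here is the step as drawn: `CC[C:4]#[N+:1][N-:8]C.COB(OC)[C:3]#[CH:9]>>CC[c:4]1[n:1][n:8](C)[c:3](B(OC)OC)[cH:9]1`.

The step drawn here, read from left to right, is a 1,3-dipolar cycloaddition of a nitrile imine to an alkyne.

Partner A is `CC[C:4]#[N+:1][N-:8]C`, which bears N1, C4 and N8, and partner B is `[CH:9]#[C:3]B(OC)OC`, which bears C3 and C9.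

Read the left side atom by atom. In partner A, C4 carries the ethyl group and is joined to N1, and N1 is joined to N8, which carries the methyl group. N1 bears the formal positive charge and N8 the formal negative charge. In partner B, the triple bond runs between C3 and C9; C3 carries the boron with its two methoxy groups, and C9 carries the hydrogen. Two bonds form, C4-C9 and N8-C3. The product on the right carries a five-membered ring.

Follow now how the forecaster reasoned. The forecaster reasoned that the empty p orbital on boron would leave the triple bond poor in electrons. It expected the lowest empty orbital of the alkyne to be polarized toward C9. The forecaster thought that the ethyl and methyl groups would make the dipole nucleophilic. It expected the largest coefficient of the filled orbital to sit on C4. The forecaster concluded that C4 would reach for C9 first, and it expected the C4-C9 contact to be appreciably shorter at the transition state. N8 should lag, with the N8-C3 contact still long. The forecaster thought the dipole reactive, and it reasoned that the boron group on the alkyne would lower the barrier further. The forecaster reasoned that the energy gained in building the ring would push the transition state toward the reactant side. It concluded that the transition state would be early.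

Now we open the calculation and take the results one at a time. The saddle point it locates has a single imaginary frequency of 307i cm-1.

Start with the carbon-carbon contact, where the optimised structure has C4-C9 measuring 2.26 Å at the transition state. The forecast of 2.18 Å for C4-C9 turned out 0.08 Å too short, which counts as a hit.

Move over to the nitrogen-carbon contact, and the same structure has N8-C3 measuring 2.64 Å. The forecast of 2.46 Å for N8-C3 turned out 0.18 Å too short.

In the finished ring we find C4-C9 measuring 1.41 Å at the product end of the path and N8-C3 measuring 1.38 Å.

Bond orders and charges come next, and the charges are IAO charges and the bond orders are of Wiberg's kind, in the IAO basis, at B3LYP-D3(BJ)/def2-SVP. At the saddle point the two new contacts appear as C4-C9 with a bond order of 0.23 at the transition state and N8-C3 with a bond order of 0.12. Inside the partners there is C4-N1 with a bond order of 2.09, alongside C9-C3 with a bond order of 2.64. C4-C9 has covered 16% of the way to its product bond order, and N8-C3 has covered 8% of the way to its product bond order. On average the two forming bonds stand at 12% of their change in bond order.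

On where the saddle point lies along the path, the blind forecast that the transition state would be early holds: the saddle point is early.

Two facts about the path itself belong here. Along the path the bonds change in one stage. Along the path C4-C9 changes before N8-C3.

Charge passes between the partners at this point: partner A has given up 0.13 e of charge at the transition state, and partner B has taken up 0.13 e of charge at the transition state. For the frontier orbitals of the two partners, the gap from the HOMO of partner A to the LUMO of partner B at B3LYP-D3(BJ)/def2-SVP, 5.3 eV, is smaller than the gap from the HOMO of partner B to the LUMO of partner A at B3LYP-D3(BJ)/def2-SVP, 7.5 eV.

What remains is the energy of the step. Energies are given in electronic energy at M06-2X/def2-TZVP//B3LYP-D3(BJ)/def2-SVP in the gas phase and a barrier is counted from the separated molecules, unless something else is named. Across the whole step the calculation gives a reaction energy that comes to -106.5 kcal/mol in electronic energy between the separate, relaxed molecules of the two sides at M06-2X/def2-TZVP//B3LYP-D3(BJ)/def2-SVP in the gas phase.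

Reaching the saddle-point geometry has a price, and for the dipole it comes to 8.0 kcal/mol of electronic energy to distort partner A into its transition-state shape at B3LYP-D3(BJ)/def2-SVP in the gas phase. The alkyne has its own price, 4.1 kcal/mol of electronic energy to distort partner B into its transition-state shape at B3LYP-D3(BJ)/def2-SVP in the gas phase. Against those costs stands an electronic interaction energy of -15.7 kcal/mol between the two distorted partners at the transition state at B3LYP-D3(BJ)/def2-SVP in the gas phase.

So how high is the climb? The step has a barrier that comes to 2.0 kcal/mol in electronic energy above the separated molecules at M06-2X/def2-TZVP//B3LYP-D3(BJ)/def2-SVP in the gas phase. The blind forecast of 10.5 kcal/mol for the barrier in electronic energy above the separated molecules at M06-2X/def2-TZVP//B3LYP-D3(BJ)/def2-SVP in the gas phase turned out 8.5 kcal/mol too high.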